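A: In `COC(OC)[CH2:1][C:4](C)(C)[N+:3](=[O:6])[O-:7]>>COC(OC)[CH:1]=[C:4](C)C.[N:3](=[O:6])[OH:7]`, what has to happen to the bonds, and what does the calculation make of it?

B: Start with the bonds that change as drawn. H1-O7 forms, H1-C1 breaks and C4-N3 breaks. As drawn, from left to right, this step is a five-centre loss of nitrous acid from a nitroalkane. Now look at the atoms around those bonds. C1 is a methylene carbon, and it is joined to the carbon that bears the two methoxy groups. C4 carries two methyl groups and the nitrogen N3. On that nitrogen, drawn with a formal positive charge, O6 is double-bonded and O7 carries the formal negative charge. Read across the arrow, the hydrogen H1 passes from C1 to O7, the nitrogen leaves C4, and C1-C4 rises to a double bond.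

That leaves several open questions. Does all of this happen in one go, or does an intermediate appear along the way? The path has a single stage. What, then, does the transition state look like? The path opens with H1-C1 at 1.10 Å at the reactant end of the path and C4-N3 at 1.55 Å. The optimised transition state has 1.27 Å for H1-O7 and 1.38 Å for H1-C1 and 2.30 Å for C4-N3 at the transition state.

How far has each bond come? For this question, by bond order is meant the Wiberg bond order in the IAO basis, by charge the IAO charge, at B3LYP-D3(BJ)/def2-SVP. H1-O7 has made 52% of its change in bond order at the transition state; H1-C1 has made 58% of its change in bond order; C4-N3 has made 78% of its change in bond order. Does the hydrogen leave C1 and arrive at O7 as two separate events? Along the path H1-C1 and H1-O7 change together. How does the carbon-nitrogen bond stand beside these two? At the transition state, C4-N3 is further along than H1-O7, and the bond order of C4-N3 at the transition state, 0.18, is smaller than that of H1-C1, 0.42.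

Where between reactant and product does that place the transition state? The saddle point is late, and the three forming and breaking bonds have made 63% of their change in bond order on average at the transition state.

What happens to the charge on the nitrogen as it parts from carbon? The path opens with a charge of 0.54 e on N3 at the reactant end of the path, and the calculation then arrives at a charge of 0.26 e on N3 at the transition state. And on the travelling hydrogen? There the path opens with a charge of 0.15 e on H1 at the reactant end of the path, and the calculation then arrives at a charge of 0.28 e on H1 at the transition state.

Now for the height of the climb. Unless something else is named, barriers are counted from the minimum at the reactant end of the path and given in electronic energy, in the gas phase, at M06-2X/def2-TZVP//B3LYP-D3(BJ)/def2-SVP. On that footing the calculation gives a 49.0 kcal/mol barrier above the minimum at the reactant end of the path, in electronic energy at M06-2X/def2-TZVP//B3LYP-D3(BJ)/def2-SVP in the gas phase. Does a surrounding medium change the height? The barrier, counted from the reactant at its lowest located minimum, moves by 0.1 kcal/mol on the way from the gas phase into the SMD (solvation model based on density) continuum model of acetonitrile, at B3LYP-D3(BJ)/def2-SVP, in electronic energy: the two values count as about the same. And where does the step end? The minimum on the product side comes with a reaction energy of 17.4 kcal/mol between the minima at the two ends of the path, in electronic energy at M06-2X/def2-TZVP//B3LYP-D3(BJ)/def2-SVP in the gas phase.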